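Start with the groups around the reacting atoms in `[H]/[N:3]=[CH:1]/C(O)[C:6](N)([OH:7])[C:2](=C)O`. C1 is the imine carbon, double-bonded to N3, which carries one hydrogen. A carbon bearing a hydroxyl group joins C1 to C6. C6 holds four different things: an amino group, the hydroxyl oxygen O7 with its hydrogen H7, the link back toward C1, and C2. C2 is the inner carbon of an enol, with its own hydroxyl group and a terminal methylene end.

The product is `C=[C:2](O)[CH:1](C(O)[C:6](N)=[O:7])[NH2:3]`. Reading one drawing against the other, the enol carbon leaves C6 and lands on C1: C6-C2 breaks and C1-C2 forms. The hydroxyl hydrogen changes hands in the same step: O7-H7 breaks and N3-H7 forms. With H7 gone and C2 gone, C6-O7 rises to a double bond, and C6 ends as the carbon of a primary amide. C1-N3 drops to a single bond, and N3 ends as a primary amine. At the saddle point the reacting atoms form a ring of six atoms.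

The saddle point and the minima on both sides of it were optimised at B3LYP-D3(BJ)/def2-SVP; every other level is a single point on those geometries. What does a synthetic chemist want to know from this? How high is the climb for a carbon shift coupled to a proton transfer? How much does the quoted height depend on the level named beside it?

A word on bookkeeping comes before any energy: barriers are counted from the minimum at the reactant end of the path; unless something else is named they are given in electronic energy, in the gas phase, at B3LYP-D3(BJ)/def2-SVP. For the climb itself, on the geometries optimised at B3LYP-D3(BJ)/def2-SVP, the saddle point's and those of the minima on both sides, the barrier in electronic energy above the minimum at the reactant end of the path in the gas phase comes to 52.0 kcal/mol at B3LYP-D3(BJ)/def2-SVP, 52.9 kcal/mol at B3LYP/def2-SVP and 57.0 kcal/mol at M06-2X/def2-TZVP.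

The reaction energies come next. The geometry's own level yields a -20.0 kcal/mol reaction energy in electronic energy between the minima at the two ends of the path at B3LYP-D3(BJ)/def2-SVP in the gas phase. The second level in the same order returns a -20.2 kcal/mol reaction energy in electronic energy between the minima at the two ends of the path at B3LYP/def2-SVP//B3LYP-D3(BJ)/def2-SVP in the gas phase. From the third comes a -19.8 kcal/mol reaction energy in electronic energy between the minima at the two ends of the path at M06-2X/def2-TZVP//B3LYP-D3(BJ)/def2-SVP in the gas phase.

That leaves the shifts in the barrier against the geometry's own level, in the same order of levels. Set against B3LYP-D3(BJ)/def2-SVP, B3LYP/def2-SVP//B3LYP-D3(BJ)/def2-SVP moves the barrier, counted from the minimum at the reactant end of the path, by 0.9 kcal/mol, which counts as about the same, both in electronic energy in the gas phase. Set against B3LYP-D3(BJ)/def2-SVP, M06-2X/def2-TZVP//B3LYP-D3(BJ)/def2-SVP raises the barrier, counted from the minimum at the reactant end of the path, by 5.0 kcal/mol, both in electronic energy in the gas phase.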